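`COC(=O)C[N-:4]/[N+:9](C)=[N:8]/C.FC(F)(F)[C:7]#[CH:1]>>COC(=O)C[N:4]1[N:9](C)[N:8](C)[C:7](C(F)(F)F)=[CH:1]1`

`C/[N:8]=[N+:9](\C)[N-:4]c1ccccc1.FC(F)(F)[C:7]#[CH:1]>>C[N:8]1[N:9](C)[N:4](c2ccccc2)[CH:1]=[C:7]1C(F)(F)F`

The two reactions shown share their class: either one, taken from left to right as drawn, is a 1,3-dipolar cycloaddition of an azimine to an alkyne.

The single change between the two structures is the group on N4: the (methoxycarbonyl)methyl member carries there a methylene carbon that bears the ester group, and the phenyl member carries a phenyl ring bonded to N4 through a ring carbon. On the left-hand side of each reaction stand two molecules. One is the azimine, an open chain of three nitrogens, N4, N9 and N8, with a methyl group on N9 and another on N8; N4 bears a formal negative charge, N9 a formal positive charge, and N8-N9 is drawn as a double bond. The other is the alkyne, with C7 and C1 joined by a triple bond, the trifluoromethyl group on C7 and a hydrogen on C1. On the right-hand side of each reaction stands one neutral molecule, with a ring of five atoms running N4, N9, N8, C7, C1. This ring has two bonds that the left-hand side lacks: N8-C7 and N4-C1 form. No bond is gone entirely; N8-N9 drops to a single bond, and C7-C1 stands as a double bond in the ring. The formal charges on N4 and N9 are gone. The changed group sits directly on N4, one of the atoms whose bonds change: on the left-hand side on the negatively charged end of the chain, on the right-hand side on the ring nitrogen bonded to C1 and N9.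

Which member has the lower, that is the more negative, reaction energy is said only for differences above 1.0 kcal/mol; the level B3LYP-D3(BJ)/def2-SVP and the gas phase are common to the four reaction energies; right-hand side less left-hand side, taken between the separate, relaxed molecules of the two sides: that is either member's reaction energy; the four numbers rest on the structures optimised at B3LYP-D3(BJ)/def2-SVP, on which the harmonic frequencies are computed at the same level; in the zero-point-corrected energy each molecule's electronic energy is raised by the zero-point energy of its harmonic vibrations. The (methoxycarbonyl)methyl member has a reaction energy of -61.9 kcal/mol in electronic energy, the phenyl member one of -63.7 kcal/mol; the difference comes to 1.8 kcal/mol, and the lower value belongs to the phenyl member. In the zero-point-corrected energy the reaction energy of the (methoxycarbonyl)methyl member is -58.1 kcal/mol and that of the phenyl member -60.0 kcal/mol, so that the phenyl member lies 1.9 kcal/mol lower. The phenyl member's reaction energy less the (methoxycarbonyl)methyl member's equals the energy of an exchange on paper, in which the phenyl member's reaction runs forwards and the (methoxycarbonyl)methyl member's backwards. On going from electronic energy to the zero-point-corrected energy the reaction energy of the (methoxycarbonyl)methyl member shifts by +3.8 kcal/mol, the one of the phenyl member by +3.7 kcal/mol; the difference between the two changes by 0.1 kcal/mol, from -1.8 kcal/mol to -1.9 kcal/mol. From 377 reactions of this class 570 pairs were formed and counted: 0.2 kcal/mol is the median size of a difference's change, 4.0 kcal/mol that of a reaction energy's shift; in eight pairs out of ten the change is 0.4 kcal/mol or less; of 447 pairs with a lower member in electronic energy, that member is still the lower in the zero-point-corrected energy in 431, the other one in none, and the call is too close in 16; this pair is part of that count. Given a further pair from this class, estimate the difference in the zero-point-corrected energy by the one in electronic energy; eight times out of ten the two lie within 0.4 kcal/mol; the ranking is kept in 431 of 447 ranked pairs; for a single reaction energy the median shift is 4.0 kcal/mol, two times the difference's 0.2 kcal/mol or more; agreement between the two settings is counted; the accuracy of the harmonic treatment is a separate matter. This pair's own difference changes by 0.1 kcal/mol between the two settings, within the rule's 0.4 kcal/mol; the phenyl member stays the lower member, in electronic energy and in the zero-point-corrected energy.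

How often such an estimate holds was counted on some computed cases of the class; for further cases it may hold less often.

With the geometries unchanged, a better level, ωB97M-V/def2-TZVP, gives electronic reaction energies of -59.0 kcal/mol for the (methoxycarbonyl)methyl member and -64.0 kcal/mol for the phenyl member.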